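The ring in which the bonds change has six atoms, and the reaction as drawn shows them: `c1ccc(-[c:9]2[cH:7][cH:6]o[cH:1]2)cc1.FC(F)[CH:5]=[O:4]>>FC(F)[C@H:5]1[C@@H:6]2O[C@@H:1]([C:9](c3ccccc3)=[CH:7]2)[O:4]1`

C1 and C6 flank the ring oxygen of the five-membered ring, and C9, next to C1, carries the phenyl group. C5 is the aldehyde carbon with the difluoromethyl group on it, and O4 is its oxygen. Two bonds form, C6-C5 and C1-O4. Around the ring, C7-C9 rises to a double bond, C6-C7 drops to a single bond, C9-C1 drops to a single bond and C5-O4 drops to a single bond. The saddle point is endo, with the difluoromethyl group as the reference group.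

The step drawn here, read from left to right, is a hetero-Diels-Alder reaction of a diene with a heterodienophile.

How high is that saddle point, and what does the answer depend on? Start with a convention: unless the sentence names something else, read every energy as electronic energy at ωB97M-V/def2-TZVP on geometries from B3LYP-D3(BJ)/def2-SVP in the gas phase and every barrier as measured from the separated molecules. On that footing the calculation finds a 15.7 kcal/mol barrier at ωB97M-V/def2-TZVP//B3LYP-D3(BJ)/def2-SVP in the gas phase, in electronic energy, above the separated molecules.

What happens to this figure from one kind of energy to the next? Zero-point energy comes first, and with it the step has a 17.4 kcal/mol barrier at ωB97M-V/def2-TZVP//B3LYP-D3(BJ)/def2-SVP in the gas phase, in electronic energy with zero-point energy, above the separated molecules. Enthalpy is next, and the step shows a 16.6 kcal/mol barrier at ωB97M-V/def2-TZVP//B3LYP-D3(BJ)/def2-SVP in the gas phase, in enthalpy, above the separated molecules.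

The free energy of activation is the difference in free energy between the saddle point and the separated molecules, the quantity that enters the rate constant. Here the step has a 31.1 kcal/mol barrier at ωB97M-V/def2-TZVP//B3LYP-D3(BJ)/def2-SVP in the gas phase, in free energy (harmonic, 1 atm), above the separated molecules. With the low modes treated differently, it has a 31.7 kcal/mol barrier at ωB97M-V/def2-TZVP//B3LYP-D3(BJ)/def2-SVP in the gas phase, in free energy (low modes after Grimme, 1 atm), above the separated molecules.

What does the standard state contribute? The two treatments now give a 29.3 kcal/mol barrier at ωB97M-V/def2-TZVP//B3LYP-D3(BJ)/def2-SVP in the gas phase, in free energy (harmonic, 1 M), above the separated molecules and a 29.8 kcal/mol barrier at ωB97M-V/def2-TZVP//B3LYP-D3(BJ)/def2-SVP in the gas phase, in free energy (low modes after Grimme, 1 M), above the separated molecules.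

How does the figure respond to the method, with the geometries left alone? Side by side, with the saddle point and the minima on both sides kept as optimised at B3LYP-D3(BJ)/def2-SVP, the barrier in electronic energy above the separated molecules in the gas phase comes to 13.8 kcal/mol at B3LYP-D3(BJ)/def2-SVP, 12.3 kcal/mol at B3LYP-D3(BJ)/6-31G(d), 16.7 kcal/mol at M06-2X/def2-TZVP, 16.5 kcal/mol at ωB97X-D/6-311+G(d,p) and 15.7 kcal/mol at ωB97M-V/def2-TZVP. Against the method that produced the geometries, from B3LYP-D3(BJ)/def2-SVP to B3LYP-D3(BJ)/6-31G(d)//B3LYP-D3(BJ)/def2-SVP the barrier, counted from the separated molecules, falls by 1.5 kcal/mol; both barriers are in electronic energy in the gas phase. On the same comparison, from B3LYP-D3(BJ)/def2-SVP to M06-2X/def2-TZVP//B3LYP-D3(BJ)/def2-SVP the barrier, counted from the separated molecules, rises by 2.9 kcal/mol; both barriers are in electronic energy in the gas phase. The last comparison is this one: from B3LYP-D3(BJ)/def2-SVP to ωB97X-D/6-311+G(d,p)//B3LYP-D3(BJ)/def2-SVP the barrier, counted from the separated molecules, rises by 2.7 kcal/mol; both barriers are in electronic energy in the gas phase.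

Where does the step lead?

The step has a reaction energy of 5.3 kcal/mol at B3LYP-D3(BJ)/def2-SVP in the gas phase, in electronic energy, between the minima at the two ends of the path.

It also has a reaction energy of -0.4 kcal/mol at ωB97M-V/def2-TZVP//B3LYP-D3(BJ)/def2-SVP in the gas phase, in electronic energy, between the minima at the two ends of the path.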